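`CC[CH:6]=[N+:7]=[N-:9].COC(=O)[C:4]#[C:8]C(F)(F)F`

Which bonds have to be made and which broken among C6, N7, N9, C4 and C8 in this reaction: `CC[CH:6]=[N+:7]=[N-:9].COC(=O)[C:4]#[C:8]C(F)(F)F>>CC[C@@H:6]1[N:7]=[N:9][C:4](C(=O)OC)=[C:8]1C(F)(F)F`? As drawn, from left to right, this step is a 1,3-dipolar cycloaddition of a diazo compound to an alkyne. You make two bonds, C6-C8 and N9-C4, and each one joins an atom of the diazo compound to a carbon of the alkyne. And what do you break? No pair of bonded atoms comes apart here. C6-N7 drops to a single bond, and the triple bond C8-C4 drops to a double bond.

Now look at what each molecule is. On the left you have two of them. The first is the diazo compound: C6 carries one hydrogen and an ethyl group and is double-bonded to N7, and N7 is bonded to the terminal N9. N7 bears a formal positive charge, N9 a formal negative one. The second is the alkyne, with a methyl ester group on C4 and a trifluoromethyl group on C8.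

On the right you have one neutral molecule, a five-membered ring that runs C6, N7, N9, C4, C8 and back to C6. Which group ends up beside which new bond? The trifluoromethyl group stands on C8, the ring atom bonded to C6, and the ester group stands on C4, the ring atom bonded to N9. C6 now has four different partners: its hydrogen, the ethyl group, N7 and C8. That makes it a stereocentre, and the product is drawn with one definite configuration there.

A reaction energy is the difference between the separate, relaxed molecules of the two sides; the geometries come from B3LYP-D3(BJ)/def2-SVP and stay the same at both levels; the energies are electronic, in the gas phase. This step's reaction energy is -61.9 kcal/mol at B3LYP-D3(BJ)/def2-SVP and -55.1 kcal/mol at B3LYP-D3(BJ)/def2-TZVP: a shift of +6.8 kcal/mol. In this class, with 479 steps counted, the median shift is +5.4 kcal/mol, with eight of ten between +4.5 kcal/mol and +7.5 kcal/mol; this step is among those counted and lies inside that span. For a further step in this class, the estimate of the reaction energy at B3LYP-D3(BJ)/def2-TZVP is the value at B3LYP-D3(BJ)/def2-SVP plus 5.4 kcal/mol, give or take 2.1 kcal/mol, as far as that span reaches from the median; the margin tells how well the one level can stand in for the other in this class, not how accurate either is. Worked on this step, -61.9 kcal/mol plus 5.4 kcal/mol makes -56.5 kcal/mol, where B3LYP-D3(BJ)/def2-TZVP gives -55.1 kcal/mol, a gap of 1.4 kcal/mol, inside the margin. For steps of this kind the more reliable ωB97M-V/def2-TZVP puts the reaction energy about 8 kcal/mol lower than B3LYP-D3(BJ)/def2-TZVP does, which would make it about -63 kcal/mol for this step.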